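`BrC=[C:7]=[O:4].O=[C:2]=[CH:1]C(F)(F)F`

On C1 in `BrC=[C:7]=[O:4].O=[C:2]=[CH:1]C(F)(F)F>>O=[C:2]1[O:4]/[C:7](=C\Br)[C@@H:1]1C(F)(F)F` stand a hydrogen atom and a trifluoromethyl group, and the carbon bonded to C7 carries a hydrogen atom and a bromine atom. C2 bears the carbonyl oxygen of its ketene, and O4 is the terminal oxygen of the other ketene, with nothing else on it. As drawn, from left to right, this step is a [2+2] cycloaddition of two ketenes to a 4-alkylidene beta-lactone (the diketene type). Both molecules on the left are ketenes, each a chain of two carbons and one oxygen joined by cumulated double bonds. In bromoketene, `[O:4]=[C:7]=CBr`, the chain runs from the carbon bearing bromine through C7 to O4, with C7 as the middle atom. In trifluoromethylketene, `O=[C:2]=[CH:1]C(F)(F)F`, the chain runs from C1 through C2 to the carbonyl oxygen, with C2 as the middle atom. The two ketenes take part through different double bonds: bromoketene through its carbon-oxygen double bond C7-O4, trifluoromethylketene through its carbon-carbon double bond C1-C2. C1-C7 forms, joining the carbon that bears the trifluoromethyl group to the middle carbon of bromoketene. C2-O4 forms, joining the middle carbon of trifluoromethylketene to the oxygen of bromoketene. Two bonds form in this step, C1-C7 and C2-O4. C1-C2 drops to a single bond, and C7-O4 drops to a single bond. No atom leaves: every atom of both ketenes appears in the product, `O=[C:2]1[O:4]/[C:7](=C\Br)[C@@H:1]1C(F)(F)F`. The ring of that product has four atoms, C1, C2, O4 and C7, in that sequence around the ring. Outside the ring, C2 keeps its carbonyl oxygen, and C7 keeps its double bond to the carbon bearing bromine, which is now exocyclic. O4 lies between C2 and C7 and is the ester oxygen of the ring. C1 keeps its hydrogen atom and its trifluoromethyl group; with four different neighbours it is a stereocentre, drawn as one configuration. The bromine atom stays on its carbon, bonded directly to that carbon and to no ring atom.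

Energies are electronic, at B3LYP-D3(BJ)/def2-SVP in the gas phase, counted from the complex of the two partners; how far a bond has come means the share made of its change in Wiberg bond order between the path's two ends. This step's barrier is 25.4 kcal/mol and its reaction energy -25.4 kcal/mol. The saddle point in numbers: C1-C7 1.72 Å (bond order 0.63) and C2-O4 2.40 Å (bond order 0.14). On the mean the two forming bonds have come 39% of their way at the saddle point; the 251 steps of its class computed alike show a median of 33%, eight of ten between 26% and 44%: this step lies inside that span. Cut in two at their median reaction energy, -30.8 kcal/mol, these steps part so: the more downhill half has its saddle points at a median of 28%, the other half at 39%: in this class the bonds have come less far at the saddle points of the more downhill steps; this step is of the less downhill half. Its class beside two others computed alike, in the order of their median reaction energies; each gives that median and the median of how far the bonds have come at the saddle points: 166 steps of the kind a 1,3-dipolar cycloaddition of a nitrile ylide to an alkene: -61.9 kcal/mol, 23%; this step's own class, 251 steps: -30.8 kcal/mol, 33%; 382 steps of the kind an azide-tetrazole ring closure: +0.9 kcal/mol, 36%. In 97 of every 100 steps of this step's class the bond that stands in C1-C7's place is further along at the saddle point than the one in C2-O4's, in 0 the other way round; in 3 the two are level or no call can be made; in this step C1-C7 is the further along. On a next step of this step's class allow for 11 points to either side of the class's median: eight of ten or more of its steps lie within that; less far the more downhill that next step is. At the more reliable ωB97M-V/def2-TZVP the median reaction energy for the 1,3-dipolar cycloaddition of a nitrile ylide to an alkene would be about -70 kcal/mol in place of -61.9 kcal/mol. At ωB97M-V/def2-TZVP the median reaction energy for the azide-tetrazole ring closure would be about -5 kcal/mol in place of +0.9 kcal/mol, so over half of the steps counted for it are downhill, not uphill.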